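`O(c1[c:6]c(cc(OC)c1OC)/C=N/NC(=O)Cn1c(nc2cc(c(cc12)Cl)Cl)C1CCNCC1)C[CH:8]=[CH2:2]`

We look first at the groups around C6 and C8 in the step on the board: `O(c1[c:6]c(cc(OC)c1OC)/C=N/NC(=O)Cn1c(nc2cc(c(cc12)Cl)Cl)C1CCNCC1)C[CH:8]=[CH2:2]>>COc1cc(/C=N/NC(Cn2c(C3CCNCC3)nc3cc(c(Cl)cc23)Cl)=O)[c:6]2c(OC[C@@H:8]2[CH2:2])c1OC`. C6 is the radical carbon of the benzene ring, and its two ring neighbours carry the hydrazone arm and the allyl ether oxygen. That oxygen bears a methylene group, which is bonded to C8, the inner alkene carbon. C8 is double-bonded to C2, the terminal methylene carbon. One bond forms, C8-C6, and C2-C8 becomes a single bond. The step is an attack of an aryl radical on an allyl group that makes a five-membered ring.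

From the structures one would expect a very reactive, localized sigma radical at C6. The forecaster reasoned that turning a carbon-carbon pi bond into a sigma bond to an aromatic carbon should release much energy. It expected a low barrier and an early transition state for such an addition. The main cost should be turning the allyl chain to bring C8 close to C6. It thought the forming bond should remain long at the saddle point, and that the ring closure should keep it slightly shorter than in an intermolecular addition.

How far apart are the two reacting carbons at the saddle point? The computation returns C8-C6 of length 2.38 Å in the transition state, beside a C8-C6 separation of 1.52 Å at the product end of the path. The blind guess of 2.29 Å for C8-C6 at the saddle came out 0.09 Å too short. For the alkene bond we write down a C2-C8 distance of 1.32 Å in the path's first minimum, then a C2-C8 distance of 1.34 Å at the saddle point and a C2-C8 distance of 1.48 Å in the path's last minimum.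

Now we can ask how high the barrier is. The structures and energies rest on a neural network potential, OrbMol v2. For the energies, counting starts at the starting minimum, with gas-phase electronic energy. This closure has a barrier of 1.5 kcal/mol. The blind guess of 5.5 kcal/mol for the barrier lay 4.0 kcal/mol too high. And where does the step finish? On the board we add a reaction energy of -35.2 kcal/mol between the two end minima. A single starting conformer stands behind the barrier. The potential imitates ωB97M-V/def2-TZVPD.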